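`COC[C:6]([C:9](=[OH+])[CH:7]=[CH2:3])=[CH2:2]`

One bond has to be made in this step, C3-C2, and none has to be broken outright. C3-C7 drops to a single bond, C6-C2 drops to a single bond, C6-C9 rises to a double bond, and the bond from C9 to its oxygen drops to a single bond. The cation `C=CC(=[OH+])C(=C)COC` is an open chain, whereas the product `COCC1=C(O)[CH+]CC1` carries a five-membered ring.

Between the two lies a saddle point, and the matter for discussion is what "the barrier" of that saddle point means. How high does it stand? Which kind of energy is being quoted? From which starting point is the count made?

Unless something else is named, an energy here is an electronic energy at ωB97M-V/def2-TZVP on geometries from B3LYP-D3(BJ)/def2-SVP in the gas phase, and a barrier is counted from the reactant at its lowest located minimum. On that convention, the calculation finds a 25.3 kcal/mol barrier in electronic energy above the reactant at its lowest located minimum at ωB97M-V/def2-TZVP//B3LYP-D3(BJ)/def2-SVP in the gas phase.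

What becomes of this figure when the bare electronic energy gives way to the other kinds of energy? The first rung of the ladder is zero-point energy, and going from electronic energy to electronic energy with zero-point energy at B3LYP-D3(BJ)/def2-SVP in the gas phase lowers the barrier, counted from the reactant at its lowest located minimum, by 1.1 kcal/mol. The barrier of this kind comes to a 24.2 kcal/mol barrier in electronic energy with zero-point energy above the reactant at its lowest located minimum at ωB97M-V/def2-TZVP//B3LYP-D3(BJ)/def2-SVP in the gas phase.

Enthalpy is the next rung, and going from electronic energy to enthalpy at B3LYP-D3(BJ)/def2-SVP in the gas phase lowers the barrier, counted from the reactant at its lowest located minimum, by 1.4 kcal/mol. Here the computed value is a 23.8 kcal/mol barrier in enthalpy above the reactant at its lowest located minimum at ωB97M-V/def2-TZVP//B3LYP-D3(BJ)/def2-SVP in the gas phase.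

Free energy comes next, and going from electronic energy to free energy (harmonic, 1 atm) at B3LYP-D3(BJ)/def2-SVP in the gas phase moves the barrier, counted from the reactant at its lowest located minimum, by 0.7 kcal/mol, which counts as about the same. The corresponding entry is a 24.6 kcal/mol barrier in free energy (harmonic, 1 atm) above the reactant at its lowest located minimum at ωB97M-V/def2-TZVP//B3LYP-D3(BJ)/def2-SVP in the gas phase. Treating the low modes after Grimme gives a 24.5 kcal/mol barrier in free energy (low modes after Grimme, 1 atm) above the reactant at its lowest located minimum at ωB97M-V/def2-TZVP//B3LYP-D3(BJ)/def2-SVP in the gas phase.

One further choice concerns the reference state. The standard state of a free energy for dissolved species is the fixed concentration at which each species is taken to stand when that free energy is quoted. With this reference, the harmonic treatment gives a 24.6 kcal/mol barrier in free energy (harmonic, 1 M) above the reactant at its lowest located minimum at ωB97M-V/def2-TZVP//B3LYP-D3(BJ)/def2-SVP in the gas phase. The Grimme treatment of the low modes, with the same reference, gives a 24.5 kcal/mol barrier in free energy (low modes after Grimme, 1 M) above the reactant at its lowest located minimum at ωB97M-V/def2-TZVP//B3LYP-D3(BJ)/def2-SVP in the gas phase.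

Each of these figures is counted from the reactant at its lowest located minimum. Where else can the count begin? The minimum at the reactant end of the path is a starting point of its own, and from it the calculation arrives at a 14.2 kcal/mol barrier in electronic energy above the minimum at the reactant end of the path at ωB97M-V/def2-TZVP//B3LYP-D3(BJ)/def2-SVP in the gas phase.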